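Start with the groups that sit on the reacting atoms, and read them straight off the drawing: `N#CC[N:4]=[N+:7]=[N-:2].COB(OC)[C:1]#[CH:9]>>COB(OC)[c:1]1[n:2][n:7][n:4](CC#N)[cH:9]1`. The step drawn here, read from left to right, is a 1,3-dipolar cycloaddition of an azide to an alkyne. What do you have on the left? The first molecule, `N#CC[N:4]=[N+:7]=[N-:2]`, is the azide: a chain of three nitrogens, N4, N7 and N2, with a formal plus charge on the middle atom N7 and a formal minus charge on the end atom N2. N4 carries a methylene group, and that methylene carries the cyano group. The second molecule, `[CH:9]#[C:1]B(OC)OC`, is the alkyne. C1 carries a boron atom with two methoxy groups on it, and C9 carries a hydrogen. Which bonds are new? You need two: N4-C9 forms and N2-C1 forms, and they close a five-membered ring of three nitrogens and two carbons in `COB(OC)[c:1]1[cH:9][n:4](CC#N)[n:7][n:2]1`, with no formal charges left. And the old bonds? N4-N7 and N7-N2, drawn double in the azide, and C9-C1, drawn triple in the alkyne, are now bonds of that ring. The geometries come from B3LYP-D3(BJ)/def2-SVP; the barriers, electronic energies in the gas phase, count from the complex of the two partners. From B3LYP-D3(BJ)/def2-SVP to ωB97M-V/def2-TZVP this step's barrier goes from 16.7 kcal/mol to 20.8 kcal/mol: by +4.1 kcal/mol. Among the 34 steps of its class computed alike the median move is +3.9 kcal/mol; between +3.1 kcal/mol and +5.0 kcal/mol lie eight of ten: this step lies inside that span. What carries over to a next step computed alike is the barrier at B3LYP-D3(BJ)/def2-SVP plus the class's median, with an allowance of 1.1 kcal/mol, as an estimate of the barrier at ωB97M-V/def2-TZVP: eight of ten or more of the counted steps lay inside. If nothing is added, this step's barrier at B3LYP-D3(BJ)/def2-SVP is 4.1 kcal/mol off the one at ωB97M-V/def2-TZVP; the class's median added gives a sum of 20.6 kcal/mol, 0.2 kcal/mol away: within the allowance. The 34 steps counted include this step.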